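Before any number is trusted, what do the drawn structures alone tell? The reactant is `[H]/[N:7]=[N:9]\C(C)C[CH:6](C)[OH:5]`. At one end sits a secondary alcohol: C6 carries a methyl group, the hydrogen H6, the hydroxyl oxygen O5 and a methylene group. O5 carries H5. At the other end sits a diazene unit: N9 is doubly bonded to N7, N7 bears one hydrogen, and N9 is attached to a carbon that bears a methyl group and that same methylene group. The product is `CC(C[C:6](C)=[O:5])[NH:9][NH2:7]`, a ketone with a hydrazine group.

Comparing the two drawings gives the list of changes. N9-H6 forms and N7-H5 forms. C6-H6 breaks and O5-H5 breaks. C6-O5 rises to a double bond, and N9-N7 drops to a single bond. Two hydrogens leave the alcohol end and arrive at the diazene end within one molecule. The reacting atoms at the transition state make a ring of six atoms: C6, H6, N9, N7, H5 and O5.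

That is all the drawings settle. What remains open? How high is the barrier? Where on the path does the transition state lie? Do the four bonds to hydrogen change in one stage or in several? And at the transition state, which of them have come further?

Two conventions have to be fixed before a number can mean anything. On the energies, what follows is electronic energy at B3LYP-D3(BJ)/def2-SVP in the gas phase wherever nothing else is named, with each barrier counted from the minimum at the reactant end of the path. On the bonds, the bond orders are of Wiberg's kind, in the IAO basis.

Now the path, from the reactant end. What has to be known at a point on the way up is how close H6 stands to N9 and H5 to N7, and what C6 and O5 still hold. In the calculation, 26% into the stretch of the path in which the bonds change, the electronic energy at B3LYP-D3(BJ)/def2-SVP in the gas phase stands at 25.4 kcal/mol above the minimum at the reactant end of the path; N9-H6 is 1.68 Å long (bond order 0.09), N7-H5 is 1.80 Å long (0.08), C6-H6 is 1.12 Å long (0.82), O5-H5 is 0.96 Å long (0.79).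

The next thing to know is where the top lies. According to the computed path, the transition state lies at 59% of the stretch of the path in which the bonds change. Measured on the bonds themselves, judged by how far the bond changes have come, the transition state is central.

How high is it there? The path's own level yields a 43.8 kcal/mol barrier in electronic energy above the minimum at the reactant end of the path at B3LYP-D3(BJ)/def2-SVP in the gas phase. A sceptic asks for a second opinion on the same geometry, and that one comes out as a 52.7 kcal/mol barrier in electronic energy above the minimum at the reactant end of the path at ωB97M-V/def2-TZVP//B3LYP-D3(BJ)/def2-SVP in the gas phase.

What of the two hydrogens at the top: does each transfer stand at the same place? Among the forming bonds, N9-H6 is further along than N7-H5 at the transition state. Among the breaking bonds, C6-H6 is further along than O5-H5 at the transition state. Crosswise, at the transition state, N9-H6 is further along than O5-H5, and at the transition state, N7-H5 is less advanced than C6-H6.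

Does that difference split the path into separate events? The computed bond orders answer that along the path the bonds change in one stage.

What is left to check is the product end: the lengths of the two bonds to nitrogen, the distance of each hydrogen from its old partner, and the energy that remains. There, 97% into the stretch of the path in which the bonds change, the electronic energy at B3LYP-D3(BJ)/def2-SVP in the gas phase stands at 7.8 kcal/mol above the minimum at the reactant end of the path; N9-H6 is 1.03 Å long (bond order 0.90), N7-H5 is 1.02 Å long (0.83), C6-H6 is 2.07 Å long (0.02), O5-H5 is 1.64 Å long (0.09).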